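The drawing comes first: `COC[N:3]=[N+:7]=[N-:5].C/[CH:9]=[CH:4]\[N+](=O)[O-]>>COC[N:3]1[N:7]=[N:5][C@H:4]([N+](=O)[O-])[C@@H:9]1C`. On the azide, N3 carries a methoxymethyl group, N7 stands in the middle of the chain, and N5 at the far end carries no group at all. On the alkene, C4 bears the nitro group and C9 bears a methyl group. Two bonds form, N3-C9 and N5-C4, and a five-membered ring closes through N3, N7, N5, C4 and C9. In the same step N3-N7 drops to a single bond, and so does C9-C4.

As drawn, from left to right, this step is a 1,3-dipolar cycloaddition of an azide to an alkene.

The forecaster thought azide additions to plain alkenes would be sluggish. The forecaster reasoned that the nitro group would lower the empty orbital of the alkene and pull the barrier down. It expected the cis alkene and the bending of the linear azide to keep that barrier from becoming very low. For the overall change, the forecaster expected a clearly favourable trade of two pi bonds for two new sigma bonds. It thought the lost conjugation of the nitro group would cost something, but the adduct should still be strongly favoured.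

So how high is the climb? The setting, unless another is named: electronic energy, ωB97M-V/def2-TZVP//B3LYP-D3(BJ)/def2-SVP, the gas phase, with a barrier measured from the separated molecules. The calculation arrives at a 16.8 kcal/mol barrier at ωB97M-V/def2-TZVP//B3LYP-D3(BJ)/def2-SVP in the gas phase, in electronic energy, above the separated molecules. The blind forecast of 18.0 kcal/mol for the barrier in electronic energy above the separated molecules at ωB97M-V/def2-TZVP//B3LYP-D3(BJ)/def2-SVP in the gas phase came out 1.2 kcal/mol too high, which counts as a hit.

The same saddle point carries other numbers, depending on what one counts. Next in line stands a 17.5 kcal/mol barrier at ωB97M-V/def2-TZVP//B3LYP-D3(BJ)/def2-SVP in the gas phase, in enthalpy, above the separated molecules. Then comes a 32.2 kcal/mol barrier at ωB97M-V/def2-TZVP//B3LYP-D3(BJ)/def2-SVP in the gas phase, in free energy (harmonic, 1 atm), above the separated molecules.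

The treatment of low modes after Grimme gives each vibration an entropy between that of a harmonic oscillator and that of a free rotor, closer to the rotor the softer the vibration, and it leaves zero-point energy and enthalpy harmonic. With that treatment the calculation has a 32.3 kcal/mol barrier at ωB97M-V/def2-TZVP//B3LYP-D3(BJ)/def2-SVP in the gas phase, in free energy (low modes after Grimme, 1 atm), above the separated molecules.

Now the method changes while the atoms stay put. Keeping the structures of the saddle point and of the minima on both sides as B3LYP-D3(BJ)/def2-SVP gave them, the barrier in electronic energy above the separated molecules in the gas phase is 10.3 kcal/mol at B3LYP-D3(BJ)/def2-SVP, 9.9 kcal/mol at B3LYP-D3(BJ)/6-31G(d), 13.4 kcal/mol at M06-2X/6-31G(d), 14.7 kcal/mol at PBE0-D3(BJ)/def2-TZVP and 16.8 kcal/mol at ωB97M-V/def2-TZVP.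

Solvent comes at the end of the variations. At B3LYP-D3(BJ)/def2-SVP, in electronic energy, a conductor-like polarizable continuum model of acetonitrile in place of the gas phase raises the barrier, counted from the separated molecules, by 1.2 kcal/mol.

What remains is where the step leads. The ring closes with a -31.6 kcal/mol reaction energy at ωB97M-V/def2-TZVP//B3LYP-D3(BJ)/def2-SVP in the gas phase, in electronic energy, between the separate, relaxed molecules of the two sides. The blind forecast of -26.0 kcal/mol for the reaction energy in electronic energy between the separate, relaxed molecules of the two sides at ωB97M-V/def2-TZVP//B3LYP-D3(BJ)/def2-SVP in the gas phase came out 5.6 kcal/mol too high. The path has a -27.2 kcal/mol reaction energy at ωB97M-V/def2-TZVP//B3LYP-D3(BJ)/def2-SVP in the gas phase, in electronic energy, between the minima at the two ends of the path.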